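Start with this indanone and its ruthenium hydride partner: `CC1(C)C[C:3](=[O:4])c2ccc(-c3cccc(Cl)c3)cc21.[RuH:6]<-1<-2<-3<-4<-5<-6(<-[c]7([cH]2[cH]6[c]5([cH]4[cH]73)C)C(C)C)[O]CC[NH:1]1C>>CC1(C)C[C@H:3]([OH:4])c2ccc(-c3cccc(Cl)c3)cc21.[Ru:6]<-1<-2<-3<-4<-56(<-[c]7([cH]5[cH]4[c]1([cH]2[cH]37)C)C(C)C)[N:1](C)CC[O]6`. By the drawing, C3-H6 and O4-H1 form, and Ru6-H6 and N1-H1 break. The step is the reduction of a carbonyl group by a ruthenium hydride and the amine bound beside it. An arrow in the drawing marks a ligand atom that lends electrons to the metal, and arrows from neighbouring carbons stand together for one side-on hold. The neural network potential OrbMol v2 supplied energies and coordinates. In the starting complex Ru6 carries cymene and an amino alkoxide. Ru6 also carries H6, and N1 carries H1 and a methyl group, with the arm from N1 ending in the alkoxide oxygen. On the other partner, C3 sits in a five-membered ring fused to the aromatic ring, the gem-dimethyl carbon lies two carbons along from C3, and a chlorophenyl group hangs off the fused ring. The two molecules form one complex at the start and at the end.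

The forecaster was given the structures, the type of step, the method and a remark on the start, and no number. The forecaster read the step as an outer-sphere transfer, concerted but asynchronous, through a ring of Ru6, H6, C3, O4, H1 and N1, and it took the start to be a hydrogen-bonded encounter minimum, which left most of the cost of bringing the partners together outside the barrier. It judged that the alkoxide arm and the electron-rich cymene made the hydride strongly hydridic, which favoured a low barrier, while conjugation of the carbonyl with the fused aromatic ring took electrophilicity away from C3. It reasoned that the gem-dimethyl group hindered little and that the aromatic ring on C3 gave a modest attractive contact with the cymene at the saddle point. It expected the hydride to lead, with H1 lagging on N1 and moving late, and it pictured C3-H6 still long and Ru6-H6 stretched only modestly. For the energy change, the forecaster weighed the new carbon-hydrogen and oxygen-hydrogen bonds against the lost carbonyl pi bond, its conjugation, and a metal left unsaturated yet helped by donation from the amide and alkoxide. It reasoned that the product alcohol stayed hydrogen-bonded to the amide nitrogen or alkoxide oxygen, offsetting much of the cost, and it judged the step slightly uphill.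

Now the calculation. The aromatic ring on C3 faces the ring ligand of Ru6, and the opposite arrangement was not computed. At the saddle point the hydride lies nearer to carbon than to the metal but still bridges both, and the proton is on the move. Take the hydride first. C3-H6 comes to 1.20 Å in the transition structure, and Ru6-H6 stands at 1.94 Å in the transition structure. The guess of 1.55 Å for C3-H6 at the saddle came out 0.35 Å too long, and on Ru6-H6 at the saddle the forecaster gave 1.74 Å, which is 0.20 Å too short. Then the proton. O4-H1 stands at 1.32 Å in the transition state, and N1-H1 reads 1.18 Å in the transition structure. Next come the heavy atoms and the angles. O4-C3 is 1.33 Å at the transition state, and Ru6-N1 is 2.10 Å in the transition structure. The angle Ru6-H6-C3 measures 152° in the transition structure, and at the transition state the angle N1-H1-O4 comes to 171°. Bond lengths at the start and the end are left out, as too few were checked. A stop on the way, at an ion pair in which only the hydride has moved, is not ruled out by this method, and it would mean a second saddle point.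

Now the energies. OrbMol v2 was fitted to ωB97M-V/def2-TZVPD, and a small network trained at this level on like steps corrected the electronic energies. Electronic energies hold no zero-point energy, while a hydrogen moves in this step. Gas-phase electronic energy is meant, measured from the starting minimum. The computation finds a climb of 16.0 kcal/mol to the saddle point. Only one starting arrangement and conformer of the partners was followed. The guess for the barrier, 9.0 kcal/mol, lay 7.0 kcal/mol too low. The end lies 7.4 kcal/mol above the start, which leaves an activation barrier of 8.6 kcal/mol for the way back. The guess for the end minus the start, 2.0 kcal/mol, proved 5.4 kcal/mol too low. Just this one step of the cycle was computed.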